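Look at the groups on the reacting atoms in `COC(=O)O[C:9](=[CH2:2])[CH-:6][N+:5](C)=[CH2:4]>>COC(=O)O[C:9]1=[CH:6][N:5](C)[CH2:4][CH2:2]1`: C9 carries a methyl carbonate group through its oxygen, N5 carries a methyl group, C6 between them carries one hydrogen, and C2 and C4 each carry two hydrogens. The step drawn here, read from left to right, is a 1,5-electrocyclisation of a C-vinyl azomethine ylide. What are you looking at on the left? An open chain of five atoms: the methylene end C2 is double-bonded to C9, C9 is single-bonded to C6, C6 is single-bonded to N5, and N5 is double-bonded to the other methylene end, C4. Two neighbouring atoms bear formal charges, a minus on C6 and a plus on N5. And on the right? A ring of five atoms, C9, C6, N5, C4 and C2, with one nitrogen among them and no formal charge anywhere in the molecule. Which bond is new? C4-C2 forms, joining the two methylene ends. Which bonds are gone? None breaks outright, but the bonds along the old chain change their drawn order: C6-C9 rises to a double bond, N5-C4 drops to a single bond, and C9-C2 drops to a single bond. The comparison is of electronic energies in the gas phase; the geometries come from B3LYP-D3(BJ)/def2-SVP and stay the same at both levels; a reaction energy is the difference between the reactant and the product, each at its lowest located minimum. For this step the calculation gives a reaction energy of -36.5 kcal/mol at B3LYP-D3(BJ)/def2-SVP and of -33.7 kcal/mol at B3LYP-D3(BJ)/def2-TZVP; the shift is +2.8 kcal/mol. Over 124 counted steps of this class, the shift has a median of +2.9 kcal/mol, eight of ten from +2.3 kcal/mol to +3.9 kcal/mol; among those counted, this step lies inside that span. With a further step of this class in hand, the reaction energy at B3LYP-D3(BJ)/def2-TZVP is estimated as the one at B3LYP-D3(BJ)/def2-SVP plus 2.9 kcal/mol; the margin is 1.0 kcal/mol, that span's farthest reach from its median; such a margin covers the move from one level to the other and says nothing of the error left at the second. Worked on this step, -36.5 kcal/mol plus 2.9 kcal/mol makes -33.6 kcal/mol; at B3LYP-D3(BJ)/def2-TZVP the calculation gives -33.7 kcal/mol, a gap of 0.1 kcal/mol, inside the margin.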